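`C/[C:9](N)=[N:7]\[C@@H:8](N)[OH:2]`

Student: What has to be made at C9-O2 and broken at C8-O2 in `C/[C:9](N)=[N:7]\[C@@H:8](N)[OH:2]>>C[C@@:9](N)(/[N:7]=[CH:8]\N)[OH:2]`?

Tutor: The steps classed with this one are steps that start from one molecule, taken from a public data set and computed anew; they share one pattern of bonds with it: a carbon-oxygen bond forms, a carbon-oxygen bond breaks, a carbon-nitrogen single bond becomes a double bond and a carbon-nitrogen double bond becomes a single bond. The class takes in which changing bonds share an atom and leaves out all else in a structure; in size the members go up to 9 non-hydrogen atoms. Now take your molecule piece by piece. The reactant is one open-chain molecule with seven non-hydrogen atoms and no ring as drawn. N7 links the two reacting carbons, joined to C9 by a double bond and to C8 by a single bond. C9 bears a methyl group and an amino group. C8 is a stereocentre as drawn, and it bears a hydrogen, an amino group and the hydroxyl group whose oxygen is O2. O2 starts on one neighbour of N7 and ends on the other: C9-O2 forms and C8-O2 breaks. In the same step C9-N7 drops to a single bond and C8-N7 rises to a double bond. At the saddle point the reacting atoms O2, C8, N7 and C9 form a ring of four atoms. What is new in the product, `C[C@:9](N)([OH:2])/[N:7]=[CH:8]\N`, is the stereocentre at C9, which now bears a methyl group, an amino group, the hydroxyl group and N7, while C8 now bears a hydrogen and an amino group.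

One level throughout, B3LYP-D3(BJ)/def2-SVP, gas phase, geometries and harmonic frequencies included; in this class one molecule passes through the saddle point; each barrier is taken from the minimum at the reactant end of the path. At absolute zero the vibrations still hold energy, the zero-point energy; its change up to the saddle point corrects the electronic barrier. This step has an electronic barrier of 49.2 kcal/mol; with zero-point energy it stands at 47.0 kcal/mol: a correction of -2.2 kcal/mol. In the 66 steps counted for this class the median correction is -2.2 kcal/mol, four in five from -2.8 kcal/mol to -1.3 kcal/mol; this step's correction lies inside that range. With 2.2 kcal/mol taken off, the electronic barrier met the barrier with zero-point energy within 0.9 kcal/mol in at least four of five counted steps; the same serves for a further step of the class. Applied here the rule yields 47.0 kcal/mol, the calculation 47.0 kcal/mol; that leaves 0.0 kcal/mol, which is inside the margin.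

How often such an estimate holds was counted on some computed cases of the class; for further cases it may hold less often.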